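Bonds to sort out by label, straight from the drawn step: `[OH+]=C([CH:5]=[CH2:6])/[C:3](C(F)(F)F)=[CH:9]/F>>OC1=[C:3](C(F)(F)F)[C@@H:9](F)[CH2:6][CH+:5]1`. As drawn, from left to right, this step is a Nazarov cyclisation. One new bond has to be made, C6-C9, between the two ends of the open chain. C6-C5 drops to a single bond, and C3-C9 drops to a single bond. The reactant is a protonated ketone: the oxygen carries a hydrogen and the formal positive charge. The carbon double bonded to that oxygen has no label and holds two arms. One arm is a plain vinyl group, with C5 as its inner carbon, bearing one hydrogen, and C6 as its methylene end. The other arm is substituted at both of its carbons: the inner carbon, C3, bears the trifluoromethyl group, and the terminal carbon, C9, bears one hydrogen and one fluorine. Read along the chain, the carbons run C6, C5, the unlabelled carbon, C3, C9, which makes five carbons in a row. The two reacting ends are therefore C6, with two hydrogens, and C9, with its fluorine. In the product, the new C6-C9 bond closes a five-membered carbocycle. C9 now bears hydrogen, fluorine, C3 and C6, and it is a stereocentre with a defined configuration as drawn. C6 is a ring methylene. The formal positive charge stands on C5, which still has its one hydrogen. The oxygen is a neutral hydroxyl group on the ring carbon that is now double bonded to C3. Both barriers are electronic energies in the gas phase, counted from the reactant at its lowest located minimum, on geometries from B3LYP-D3(BJ)/def2-SVP. Between M06-2X/def2-TZVP and ωB97M-V/def2-TZVP this step's barrier moves by -0.7 kcal/mol: from 19.2 kcal/mol to 18.5 kcal/mol. That move has a median of -0.7 kcal/mol in its class (130 steps computed alike) and runs from -1.4 kcal/mol to -0.2 kcal/mol in eight of ten: this step lies inside that span. In eight of ten or more of these steps the class's median, added to the barrier at M06-2X/def2-TZVP, gave the barrier at ωB97M-V/def2-TZVP to within 0.7 kcal/mol: on a next step of the class computed alike allow for that much. For this step too the sum came within the allowance: 18.5 kcal/mol, 0.0 kcal/mol from its barrier at ωB97M-V/def2-TZVP; without the median added the miss is 0.7 kcal/mol; this step is one of the 130 steps counted.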